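At first sight the forecaster thought of a ring closing between two molecules. The drawing in question is `FC(F)[C:3]#[N+:9][S-:4].C[C:6](C)=[CH:7]C1CC1>>C[C:6]1(C)[S:4][N:9]=[C:3](C(F)F)[C@H:7]1C1CC1`. The step drawn here, read from left to right, is a 1,3-dipolar cycloaddition of a nitrile sulfide to an alkene. Partner A is `FC(F)[C:3]#[N+:9][S-:4]`, which bears C3, S4 and N9, and partner B is `C[C:6](C)=[CH:7]C1CC1`, which bears C6 and C7.

What can be read off the drawing? C3 carries the difluoromethyl group, N9 bears a formal positive charge and S4 a formal negative charge. C6 carries two methyl groups, while C7 carries a hydrogen and the cyclopropyl group. C3-C7 and S4-C6 form, C7-C6 drops to a single bond, C3-N9 drops from a triple to a double bond, and a ring closes through C3, C7, C6, S4 and N9.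

How should the two new contacts compare? The forecaster argued that the difluoromethyl group would drain electron density from the dipole and make C3 the more electrophilic terminus. It reasoned that C7 would be the better site for the carbon-carbon bond. It also reasoned that the more substituted C6 would pair with the soft sulfur. The forecaster expected C3-C7 to be well developed at the transition state and S4-C6 to stay at a long distance.

How high should the barrier be? The forecaster assumed that the dipole would need to distort little. It argued that the two methyl groups and the cyclopropyl group would hinder the alkene, and it expected ring formation to run strongly downhill. From these points the forecaster inferred a figure for the climb above the complex of the two partners.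

Where should the saddle point lie along the path? The forecaster reasoned that a strongly exothermic step with a lagging sulfur bond would lean to the early side. It concluded that the transition state should be central since the carbon-carbon bond would already be substantially developed.

Now the calculation, and the frontier orbitals of the two partners. Partner A has the HOMO of partner A at -6.6 eV at B3LYP-D3(BJ)/def2-SVP and the LUMO of partner A at -1.5 eV at B3LYP-D3(BJ)/def2-SVP. Partner B has the HOMO of partner B at -6.0 eV at B3LYP-D3(BJ)/def2-SVP and the LUMO of partner B at 0.6 eV at B3LYP-D3(BJ)/def2-SVP. Between the two pairings, the gap from the HOMO of partner A to the LUMO of partner B at B3LYP-D3(BJ)/def2-SVP, 7.3 eV, is larger than the gap from the HOMO of partner B to the LUMO of partner A at B3LYP-D3(BJ)/def2-SVP, 4.5 eV.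

What does the climb come to? Unless something else is named, an energy here is an electronic energy at ωB97M-V/def2-TZVP on geometries from B3LYP-D3(BJ)/def2-SVP in the gas phase, and a barrier is counted from the complex of the two partners. Keeping the structures of the saddle point and of the minima on both sides as B3LYP-D3(BJ)/def2-SVP gave them, the barrier in electronic energy above the complex of the two partners in the gas phase is 9.6 kcal/mol at B3LYP-D3(BJ)/def2-SVP, 9.8 kcal/mol at PBE0-D3(BJ)/def2-TZVP, 11.9 kcal/mol at ωB97X-D/6-311+G(d,p), 13.5 kcal/mol at ωB97X-D/def2-TZVP and 12.3 kcal/mol at ωB97M-V/def2-TZVP. The blind forecast of 18.0 kcal/mol for the barrier in electronic energy above the complex of the two partners at ωB97M-V/def2-TZVP//B3LYP-D3(BJ)/def2-SVP in the gas phase came out 5.7 kcal/mol too high. The path has a single stage. Between its ends stands a -55.5 kcal/mol reaction energy in electronic energy between the minima at the two ends of the path at ωB97M-V/def2-TZVP//B3LYP-D3(BJ)/def2-SVP in the gas phase.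

What does the saddle point look like? The optimised structure has a single imaginary frequency of 304i cm-1. The carbon-carbon contact comes first, with C3-C7 measuring 2.23 Å at the transition state. The forecast of 2.15 Å for C3-C7 came out 0.08 Å too short, which counts as a hit. The contact to sulfur shows S4-C6 measuring 3.02 Å. On that distance, the forecast of 2.70 Å for S4-C6 came out 0.32 Å too short. For comparison, the ring closes with C3-C7 measuring 1.52 Å at the product end of the path and S4-C6 measuring 1.88 Å.

How far have the bonds come at the saddle point? By bond order is meant the Wiberg bond order in the IAO basis, by charge the IAO charge, at B3LYP-D3(BJ)/def2-SVP. The two new contacts show C3-C7 with a bond order of 0.27 at the transition state and S4-C6 with a bond order of 0.17. The two bonds of the old multiple systems show C3-N9 with a bond order of 2.16 and C7-C6 with a bond order of 1.59. C3-C7 has made 27% of its change in bond order, and S4-C6 has made 19% of its change in bond order. On average the two forming bonds stand at 23% of their change in bond order. The blind forecast that the transition state would be central does not hold: the saddle point is early.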